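Which bonds have to be made and broken in `CN(C)C(=O)C[S:9][O:5][CH2:2][C:8]#[CH:3]>>CN(C)C(=O)C[S@@:9]([CH:3]=[C:8]=[CH2:2])=[O:5]`?

C3-S9 has to be made and C2-O5 has to be broken. As drawn, from left to right, this step is a [2,3]-sigmatropic rearrangement of a propargylic sulfenate to an allenyl sulfoxide. Start on the left of the arrow. In the sulfenate, S9 has two single bonds, one to O5 and one to a methylene carbon, and that methylene carbon carries the carbonyl of a dimethylamide group. O5 is bonded on its other side to C2, which is also a methylene carbon. C2 is joined by a single bond to C8, and C8 is joined by a triple bond to C3, the alkyne end, which carries one hydrogen. Now take the right of the arrow. In the sulfoxide, S9 has three neighbours: O5 through a double bond, C3 through a single bond, and the methylene carbon of the dimethylamide side through a single bond. The product structure specifies the configuration at S9. The three carbons form an allene, in which C8 stands between C3 and C2 with a double bond to each. C2 is a terminal methylene with two hydrogens, and C3 carries one hydrogen and S9. At the transition state, the reacting atoms S9, O5, C2, C8 and C3 form a ring of five atoms.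

The energies are electronic, in the gas phase; by reaction energy is meant the difference between the reactant and the product, each at its lowest located minimum; one set of geometries, optimised at B3LYP-D3(BJ)/def2-SVP, serves both levels. For this step the calculation gives a reaction energy of 2.9 kcal/mol at B3LYP-D3(BJ)/def2-SVP and of -4.6 kcal/mol at ωB97M-V/def2-TZVP; that is a shift of -7.5 kcal/mol; so the reaction energy changes sign with the level. Within the class, over 89 counted steps, the shift has its median at -7.8 kcal/mol; -9.2 kcal/mol to -6.7 kcal/mol holds eight of ten; this step is among those counted and lies inside that span. On a further step of the class, take 7.8 kcal/mol off the value at B3LYP-D3(BJ)/def2-SVP, and the result estimates its reaction energy at ωB97M-V/def2-TZVP, give or take 1.4 kcal/mol (how far the span above reaches from its median); it is the shift's spread that the margin measures: how near either level comes to the true value is another matter. For this step the rule yields 2.9 kcal/mol less 7.8 kcal/mol, that is -4.9 kcal/mol, where ωB97M-V/def2-TZVP gives -4.6 kcal/mol; the difference, 0.3 kcal/mol, is inside the margin.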